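The starting material `CC/[CH:4]=[CH:8]/[O:1][CH2:3]/[CH:2]=[CH:9]\C` is an ether in which O1 ties together two alkene arms. On one side O1 is bonded directly to the alkene carbon C8, whose partner C4 carries an ethyl group. On the other side O1 is bonded to the methylene carbon C3, which leads on to the alkene carbons C2 and C9, and C9 carries a methyl group. The two alkene ends C4 and C9 are the ends of a chain of six atoms.

The product `CC[C@@H:4]([C@@H:9](C)[CH:2]=[CH2:3])[CH:8]=[O:1]` tells what has to happen. C4-C9 forms. O1-C3 breaks. C8-O1 rises to a double bond, which gives an aldehyde. C3-C2 rises to a double bond, which leaves a vinyl group with a methylene end. C4-C8 drops to a single bond. C2-C9 drops to a single bond. C4 and C9 turn into neighbouring stereocentres, one bearing the ethyl group and the other the methyl group. In the calculation the reacting atoms form a ring of six atoms at the transition state, in a chair shape.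

How high is the climb to that chair? Which kind of energy is being quoted, and from which starting point is it counted?

A convention comes before any value: energies are given in electronic energy at ωB97M-V/def2-TZVP//B3LYP-D3(BJ)/def2-SVP in the gas phase, unless something else is named, and a barrier is counted from the reactant at its lowest located minimum. For the bare climb the calculation gives a barrier in electronic energy above the reactant at its lowest located minimum at ωB97M-V/def2-TZVP//B3LYP-D3(BJ)/def2-SVP in the gas phase that comes to 32.0 kcal/mol.

Now to the kinds of energy. Zero-point energy is the vibrational energy that a molecule keeps even at absolute zero. As the correction goes, going from electronic energy to electronic energy with zero-point energy at B3LYP-D3(BJ)/def2-SVP in the gas phase lowers the barrier, counted from the reactant at its lowest located minimum, by 1.3 kcal/mol. With it the computed value is a barrier in electronic energy with zero-point energy above the reactant at its lowest located minimum at ωB97M-V/def2-TZVP//B3LYP-D3(BJ)/def2-SVP in the gas phase that comes to 30.7 kcal/mol. Next comes a barrier in enthalpy above the reactant at its lowest located minimum at ωB97M-V/def2-TZVP//B3LYP-D3(BJ)/def2-SVP in the gas phase that comes to 30.2 kcal/mol. With the low modes handled in the alternative way, the same saddle point has a barrier in free energy (low modes after Grimme, 1 atm) above the reactant at its lowest located minimum at ωB97M-V/def2-TZVP//B3LYP-D3(BJ)/def2-SVP in the gas phase that comes to 31.7 kcal/mol. At the other standard state it has a barrier in free energy (low modes after Grimme, 1 M) above the reactant at its lowest located minimum at ωB97M-V/def2-TZVP//B3LYP-D3(BJ)/def2-SVP in the gas phase that comes to 31.7 kcal/mol.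

What about the starting point? The path that runs back from the saddle point ends in a minimum of its own, and counting from there yields a barrier in electronic energy above the minimum at the reactant end of the path at ωB97M-V/def2-TZVP//B3LYP-D3(BJ)/def2-SVP in the gas phase that comes to 30.6 kcal/mol.

That leaves the value a chemist usually asks for, and for this rearrangement it is a barrier in free energy (harmonic, 1 atm) above the reactant at its lowest located minimum at ωB97M-V/def2-TZVP//B3LYP-D3(BJ)/def2-SVP in the gas phase that comes to 32.4 kcal/mol.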